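`N#C[C:5]1([N+:9](=[O:6])[O-:7])CCCC[CH2:4]1`

H4-O7 has to form, and H4-C4 and C5-N9 have to break: `N#C[C:5]1([N+:9](=[O:6])[O-:7])CCCC[CH2:4]1>>N#C[C:5]1=[CH:4]CCCC1.[N:9](=[O:6])[OH:7]`. I read the left side. C5 is a ring carbon that carries both the cyano group and the nitro group. C4 is its ring neighbour, and it holds H4. N9 is the nitrogen of the nitro group, and O7 is one of its two oxygens. The ring has six carbons as drawn, and it keeps all six. H4 moves from C4 to O7. C4-C5 rises to a double bond. So the right side is two molecules: the ring `N#CC1=CCCCC1` and the acid `O=NO`.

The step drawn here, read from left to right, is a five-centre loss of nitrous acid from a nitroalkane.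

Now the open questions. How high is the saddle point? How does that number move with the kind of energy? How does it move with the level of theory? And where does the step end?

I need a convention here, and I fix it now: unless the sentence names something else, read every energy as electronic energy at ωB97M-V/def2-TZVP on geometries from B3LYP-D3(BJ)/def2-SVP in the gas phase and every barrier as measured from the reactant at its lowest located minimum. I start from the bare electronic energy, and the saddle point has a barrier that comes to 46.3 kcal/mol above the reactant at its lowest located minimum, in electronic energy at ωB97M-V/def2-TZVP//B3LYP-D3(BJ)/def2-SVP in the gas phase.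

Now I walk through the kinds of energy, one at a time. The next entry is a barrier that comes to 41.4 kcal/mol above the reactant at its lowest located minimum, in electronic energy with zero-point energy at ωB97M-V/def2-TZVP//B3LYP-D3(BJ)/def2-SVP in the gas phase. Then I write down a barrier that comes to 41.6 kcal/mol above the reactant at its lowest located minimum, in enthalpy at ωB97M-V/def2-TZVP//B3LYP-D3(BJ)/def2-SVP in the gas phase. The calculation then has a barrier that comes to 41.7 kcal/mol above the reactant at its lowest located minimum, in free energy (harmonic, 1 atm) at ωB97M-V/def2-TZVP//B3LYP-D3(BJ)/def2-SVP in the gas phase. With the low modes handled in their own way, I land on a barrier that comes to 41.3 kcal/mol above the reactant at its lowest located minimum, in free energy (low modes after Grimme, 1 atm) at ωB97M-V/def2-TZVP//B3LYP-D3(BJ)/def2-SVP in the gas phase.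

One choice remains. The standard state of a free energy for a dissolved species is the fixed reference concentration at which each species is counted. Switching to it, I note a barrier that comes to 41.7 kcal/mol above the reactant at its lowest located minimum, in free energy (harmonic, 1 M) at ωB97M-V/def2-TZVP//B3LYP-D3(BJ)/def2-SVP in the gas phase. For the other treatment of the low modes, I note a barrier that comes to 41.3 kcal/mol above the reactant at its lowest located minimum, in free energy (low modes after Grimme, 1 M) at ωB97M-V/def2-TZVP//B3LYP-D3(BJ)/def2-SVP in the gas phase.

Next I keep the geometries and swap the level. On the geometries optimised at B3LYP-D3(BJ)/def2-SVP, the saddle point's and those of the minima on both sides, the barrier in electronic energy above the reactant at its lowest located minimum in the gas phase comes to 41.4 kcal/mol at B3LYP-D3(BJ)/def2-SVP, 47.6 kcal/mol at M06-2X/def2-TZVP, 47.6 kcal/mol at ωB97X-D/def2-SVP, 46.0 kcal/mol at ωB97X-D/def2-TZVP and 46.3 kcal/mol at ωB97M-V/def2-TZVP.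

I take each shift against the level of the geometries, in turn. From B3LYP-D3(BJ)/def2-SVP to M06-2X/def2-TZVP//B3LYP-D3(BJ)/def2-SVP the barrier, counted from the reactant at its lowest located minimum, rises by 6.2 kcal/mol; both barriers are in electronic energy in the gas phase. Next, from B3LYP-D3(BJ)/def2-SVP to ωB97X-D/def2-SVP//B3LYP-D3(BJ)/def2-SVP the barrier, counted from the reactant at its lowest located minimum, rises by 6.2 kcal/mol; both barriers are in electronic energy in the gas phase. Third, from B3LYP-D3(BJ)/def2-SVP to ωB97X-D/def2-TZVP//B3LYP-D3(BJ)/def2-SVP the barrier, counted from the reactant at its lowest located minimum, rises by 4.6 kcal/mol; both barriers are in electronic energy in the gas phase.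

Now the end of the path. The step has a 7.9 kcal/mol reaction energy between the minima at the two ends of the path, in electronic energy at ωB97M-V/def2-TZVP//B3LYP-D3(BJ)/def2-SVP in the gas phase. The geometry level gives a 10.8 kcal/mol reaction energy between the minima at the two ends of the path, in electronic energy at B3LYP-D3(BJ)/def2-SVP in the gas phase.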